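The first thought on seeing the structures goes to what joins what in `[CH:4]#[N+:6][CH2-:8].CC(=O)c1ccc([C:5]#[C:3]C)cc1>>CC(=O)c1ccc([C:5]2=[C:3](C)[CH:4]=[N:6][CH2:8]2)cc1`. The step drawn here, read from left to right, is a 1,3-dipolar cycloaddition of a nitrile ylide to an alkyne. Partner A is `[CH:4]#[N+:6][CH2-:8]`, which bears C4, N6 and C8, and partner B is `C[C:3]#[C:5]c1ccc(C(C)=O)cc1`, which bears C3 and C5. In partner A, N6 bears a formal positive charge and C8 a formal negative charge, while C4 is triply bonded to N6. In partner B, C3 carries a methyl group and C5 carries an aryl ring with an acetyl group in the para position. Two bonds form, C4-C3 and C8-C5, and a five-membered ring results that contains N6. In the drawn product C3 and C5 are joined by a double bond, and C4 is joined to N6 by a double bond.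

The forecaster reasoned that no bond would break outright in this step. It reasoned that each triple bond would give up one pi component to the two new sigma bonds. The forecaster concluded that the step should release energy. A step of that kind should have an early transition state, on the reactant side of the path. The forecaster pictured partner A as an electron-rich dipole whose high-lying occupied orbital should have its largest coefficient on C8, probably mistaking the end, since in a simple nitrile ylide that coefficient usually lies on the nitrile carbon, C4. The para acetyl group should draw electron density out of the triple bond and lower its empty orbital. The forecaster judged this pairing electronically matched. It argued that such a pairing should ease the addition. The methyl group on C3 should raise the barrier slightly. On that earlier premise about C8, joining C8 to C5 and C4 to C3 should make the matching imperfect, since the forecaster expected more empty-orbital amplitude on C3. The forecaster expected C4-C3 to be somewhat more advanced, because C3 should be the better acceptor. C8-C5 was thought to trail slightly, because C5 should be conjugated with the aryl ring.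

The calculation now takes over, on these terms: barriers are counted from the complex of the two partners; unless something else is named they are given in electronic energy, in the gas phase, at PBE0-D3(BJ)/def2-TZVP//B3LYP-D3(BJ)/def2-SVP. For the climb to the saddle point, the calculation gives a barrier in electronic energy above the complex of the two partners at PBE0-D3(BJ)/def2-TZVP//B3LYP-D3(BJ)/def2-SVP in the gas phase that comes to 11.0 kcal/mol. The blind forecast of 11.0 kcal/mol for the barrier in electronic energy above the complex of the two partners at PBE0-D3(BJ)/def2-TZVP//B3LYP-D3(BJ)/def2-SVP in the gas phase is exactly the calculated value and counts as a hit. The energy balance of the entire step comes out as a reaction energy in electronic energy between the minima at the two ends of the path at PBE0-D3(BJ)/def2-TZVP//B3LYP-D3(BJ)/def2-SVP in the gas phase that comes to -92.1 kcal/mol.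

The saddle point itself has a single imaginary frequency of 390i cm-1. Its geometry has C4-C3 at 2.31 Å at the transition state. The forecast of 2.30 Å for C4-C3 is 0.01 Å shorter than the calculated value and counts as a hit. The other forming bond appears as C8-C5 at 2.58 Å. For that contact, the forecast of 2.42 Å for C8-C5 is 0.16 Å shorter than the calculated value. Once the ring has closed, the structure has C4-C3 at 1.47 Å at the product end of the path and C8-C5 at 1.51 Å. The motion across the saddle point is shared out as follows: C4-C3 makes up 66% of the stretching of the two forming bonds in the imaginary mode, and C8-C5 makes up 34% of the stretching of the two forming bonds in the imaginary mode.

The frontier orbitals come next, with the HOMO of partner A at -5.8 eV at B3LYP-D3(BJ)/def2-SVP and the LUMO of partner B at -1.9 eV at B3LYP-D3(BJ)/def2-SVP. Of the two possible pairings, the gap from the HOMO of partner A to the LUMO of partner B at B3LYP-D3(BJ)/def2-SVP, 3.9 eV, is smaller than the gap from the HOMO of partner B to the LUMO of partner A at B3LYP-D3(BJ)/def2-SVP, 6.0 eV. Charge and bonding along the path need a definition: by bond order is meant the Wiberg bond order in the IAO basis, by charge the IAO charge, at B3LYP-D3(BJ)/def2-SVP. Partner A has given up 0.15 e of charge at the transition state, and partner B has taken up 0.15 e of charge at the transition state. Within partner A, one end carries -0.26 e on C8 at the reactant end of the path and -0.21 e on C8 at the transition state. Its other end carries -0.22 e on C4 at the reactant end of the path and -0.11 e on C4 at the transition state.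

How far have the bonds come at the saddle point? The new contacts have a bond order of 0.26 for C4-C3 and a bond order of 0.17 for C8-C5. Inside the partners, the calculation has a bond order of 2.48 for C3-C5 and a bond order of 1.51 for N6-C8. Along the path the bonds change in one stage. C4-C3 has made 24% of its change in bond order at the transition state, and C8-C5 has made 17% of its change in bond order. On average the two forming bonds stand at 20% of their change in bond order. The blind forecast that the transition state would be early holds: this is an early transition state.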